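Which bonds are made and broken in `OC/[CH:5]=[CH:6]/COC/[CH:4]=[CH:2]/[CH:3]=[CH2:7]>>OC[C@H:5]1[CH2:7][CH:3]=[CH:2][C@@H:4]2COC[C@@H:6]21`, and how high is the barrier to it?

The step drawn here, read from left to right, is an intramolecular Diels-Alder reaction.

Let us take the bonds one at a time. Two bonds have to be made: C7-C5 and C4-C6. No bond has to break outright. What has to give way are three double bonds: C7-C3, C2-C4 and C5-C6 each drop to a single bond. C3-C2, drawn as a single bond in the reactant, rises to a double bond.

Now look at what these atoms carry in the reactant. It is one open chain, with both reacting units in the same molecule. The diene runs C4, C2, C3, C7. C7 is its methylene end, and C4 is its other end, with one hydrogen and a methylene group. That methylene group is bonded to an ether oxygen, and a second methylene group leads from the oxygen to C6. So three atoms link C4 and C6: carbon, oxygen, carbon. The other partner is the double bond C5-C6. Each of its carbons bears one hydrogen; C5 also carries a hydroxymethyl group, and C6 the link just described. The double bonds C5-C6 and C2-C4 are both drawn trans.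

The product has two new rings, sharing the C4-C6 bond. The six-membered carbocycle holds C4, C2, C3, C7, C5 and C6, with its one double bond at C3-C2. The five-membered ring holds C4, C6, the two methylene carbons and the oxygen. C7 is now a ring methylene, the hydroxymethyl group stays on C5, and C4, C5 and C6 are drawn as stereocentres, each with one hydrogen.

Geometries from B3LYP-D3(BJ)/def2-SVP; on them electronic energies in the gas phase, barriers from the reactant at its lowest located minimum. The barrier of this step: 23.3 kcal/mol at B3LYP-D3(BJ)/def2-SVP; 26.7 kcal/mol at ωB97M-V/def2-TZVP; the move, +3.4 kcal/mol. In its class, 329 steps computed alike, the same change comes to +5.0 kcal/mol in the median and to between +4.1 kcal/mol and +6.1 kcal/mol in eight of ten: this step lies under the lower end of that span. A next step of this class computed alike: its barrier at B3LYP-D3(BJ)/def2-SVP plus the class's median, give or take 1.1 kcal/mol, is what to expect at ωB97M-V/def2-TZVP: it held in eight of ten or more of these steps. For this step the sum is 28.3 kcal/mol and the barrier at ωB97M-V/def2-TZVP 26.7 kcal/mol: 1.6 kcal/mol apart, outside the allowance.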